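`CO[C:9](=[CH2:4])[O:5][CH2:8]/[CH:1]=[CH:3]/OC(C)=O`

Start with the ring of atoms in which the bonds change, and walk round it with me: C3, C4, C9, O5, C8, C1, and back to C3. At the saddle point these reacting atoms form a ring of six, and its shape is a chair. The reactant is `CO[C:9](=[CH2:4])[O:5][CH2:8]/[CH:1]=[CH:3]/OC(C)=O`. Read the chain in it. C4 is a methylene end, double-bonded to C9. C9 carries a methoxy group and O5. O5 is tied to C8, C8 to C1, and C1 is double-bonded to C3, which bears the acetoxy group.

What has to happen to reach `CO[C:9]([CH2:4][C@H:3](OC(C)=O)[CH:1]=[CH2:8])=[O:5]`? One bond forms and one breaks. C4-C3 forms, and O5-C8 breaks. The other four bonds of the ring change their order. C9-O5 rises to a double bond, and you now have a methyl ester. C8-C1 rises to a double bond, which gives the vinyl group. C4-C9 drops to a single bond, and C1-C3 drops to a single bond. C3 ends as a stereocentre that holds the acetoxy group, the vinyl group and the new link to C4.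

The saddle point and the minima on both sides were optimised at B3LYP-D3(BJ)/def2-SVP, and every other level enters as a single point on those geometries. How high is the barrier, and how does the number depend on the level you name beside it? You need a convention before any energy: energies are given in electronic energy at B3LYP-D3(BJ)/def2-SVP in the gas phase, unless something else is named, and a barrier is counted from the reactant at its lowest located minimum.

Take the shifts before the barriers themselves. Keep the same family of functional and you find that going from B3LYP-D3(BJ)/def2-SVP to B3LYP/6-31G(d)//B3LYP-D3(BJ)/def2-SVP, in electronic energy in the gas phase, moves the barrier, counted from the reactant at its lowest located minimum, by 0.4 kcal/mol, which counts as about the same (this shift includes the effect of dropping the dispersion correction). What about the other level? Here going from B3LYP-D3(BJ)/def2-SVP to PBE0-D3(BJ)/def2-SVP//B3LYP-D3(BJ)/def2-SVP, in electronic energy in the gas phase, raises the barrier, counted from the reactant at its lowest located minimum, by 2.5 kcal/mol.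

Now the barriers, in the same order. For this chair saddle point, on the geometries optimised at B3LYP-D3(BJ)/def2-SVP, the saddle point's and those of the minima on both sides, the barrier in electronic energy above the reactant at its lowest located minimum in the gas phase comes to 19.5 kcal/mol at B3LYP-D3(BJ)/def2-SVP, 20.0 kcal/mol at B3LYP/6-31G(d) and 22.1 kcal/mol at PBE0-D3(BJ)/def2-SVP.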